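The question: which bonds change in the step `C=[C:1](O)[N:7](C)N[CH:5]=[O:2]>>C=[C:1](O)[O:2][CH:5]1N[N:7]1C`, and what barrier does it carry? C1 is an enol carbon: it bears a methylene end through a double bond, a hydroxyl group, and N7. N7 is a tertiary nitrogen of a hydrazine: besides C1 it bears a methyl group and a second, unlabelled nitrogen. That second nitrogen bears one hydrogen and the formyl group, whose carbon is C5 and whose oxygen is O2. C5 has one hydrogen and a double bond to O2. Read along the chain, the atoms run C1, N7, the unlabelled nitrogen, C5, O2, and the chain is open. The steps of its class are taken from two public data sets and computed anew: those in which the same pattern of bonds between the same elements forms, breaks and changes in order. Two bonds form and one breaks. The N7-C1 bond breaks, and C1 takes up O2 in the new C1-O2 bond. N7 binds the formyl carbon in the new N7-C5 bond, which closes a ring through the unlabelled nitrogen. The C5-O2 bond drops to a single bond. At the saddle point the reacting atoms C1, O2, C5 and N7 form a ring of four atoms. The methylene end and the hydroxyl group stay on C1, the methyl group stays on N7, and the nitrogen-nitrogen bond stays as drawn. The product `C=[C:1](O)[O:2][CH:5]1N[N:7]1C` holds a three-membered ring of two nitrogens and one carbon. In that ring C5 now bears one hydrogen and O2, and N7 bears its methyl group; outside the ring, O2 links C5 to C1. Counted from the minimum at the reactant end of the path: electronic energies, gas phase, geometries from B3LYP-D3(BJ)/def2-SVP throughout. From M06-2X/def2-TZVP to ωB97M-V/def2-TZVP this step's barrier goes from 87.5 kcal/mol to 87.0 kcal/mol: by -0.5 kcal/mol. Among the 96 steps of its class computed alike the median move is -0.6 kcal/mol; between -2.4 kcal/mol and +0.5 kcal/mol lie eight of ten: this step lies inside that span. For a next step of this class computed alike: add the class's median to the barrier at M06-2X/def2-TZVP and allow for 1.8 kcal/mol: in eight of ten or more of these steps the sum lay that near the barrier at ωB97M-V/def2-TZVP. On this step itself 87.5 kcal/mol with the median added gives 86.9 kcal/mol, 0.1 kcal/mol from the 87.0 kcal/mol at ωB97M-V/def2-TZVP: within that allowance; with nothing added the two barriers lie 0.5 kcal/mol apart; this step is itself among the 96 steps counted.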